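Question: following the step `FC(F)(F)[C:1]#[N+:2][O-:4].CCN(C)[C:8]#[N:5]>>CCN(C)[c:8]1[o:4][n:2][c:1](C(F)(F)F)[n:5]1` from its reactant end to its product end, which bonds change, in what order, and how high is the barrier?

As drawn, from left to right, this step is a 1,3-dipolar cycloaddition of a nitrile oxide to a nitrile.

The answer starts at the reactant end of the path, with the two molecules as drawn. In `FC(F)(F)[C:1]#[N+:2][O-:4]` the carbon C1 carries the trifluoromethyl group and is triple-bonded to N2; N2 bears a positive formal charge and is joined to O4, which bears a negative one. In `CCN(C)[C:8]#[N:5]` the carbon C8 is triple-bonded to N5 and carries a third nitrogen, which holds an ethyl and a methyl group. Neither molecule contains a ring.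

The drawn product `CCN(C)[c:8]1[o:4][n:2][c:1](C(F)(F)F)[n:5]1` contains a five-membered ring, made up of O4, N2, C1, N5 and C8. In that ring N2 sits between C1 and O4, and N5 sits between C1 and C8. The trifluoromethyl group stays on C1, and the nitrogen with its ethyl and methyl groups stays on C8. The formal charges of N2 and O4 are gone from the drawing. Two bonds form, C1-N5 and O4-C8. C1-N2 and N5-C8, triple bonds on the left, stand as ring bonds on the right, and N2-O4 stands in the ring too. So C1 and O4, the two ends of the chain C1, N2, O4, must each find an atom of the other molecule: N5 for C1 and C8 for O4.

What follows is electronic energy at B3LYP-D3(BJ)/def2-SVP in the gas phase wherever nothing else is named, with each barrier counted from the complex of the two partners. Bond orders are Wiberg bond orders in the IAO basis.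

Take the two atom pairs, C1 with N5 and O4 with C8. 3% into the stretch of the path in which the bonds change, the electronic energy at B3LYP-D3(BJ)/def2-SVP in the gas phase stands at 10.9 kcal/mol above the complex of the two partners; C1-N5 is 2.22 Å long (bond order 0.11), O4-C8 is 2.89 Å long (0.04).

How high is the transition state? In the calculation the climb comes out as a barrier of 15.0 kcal/mol in electronic energy above the complex of the two partners at B3LYP-D3(BJ)/def2-SVP in the gas phase. Beside it the calculation places a barrier of 17.3 kcal/mol in electronic energy above the complex of the two partners at ωB97M-V/def2-TZVP//B3LYP-D3(BJ)/def2-SVP in the gas phase.

Where on the stretch does the transition state lie? The transition state lies at 20% of the stretch of the path in which the bonds change. How far have the bond changes come at that point? Judged by how far the bond changes have come at the transition state, 19% on average (under 40% early, over 60% late), the transition state is early; the per cent of the stretch says where it lies on the way, which is another measure.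

Do C1-N5 and O4-C8 change together or one after the other? Along the path C1-N5 changes before O4-C8. At which point of the stretch is each of them half changed? C1-N5 is half changed at 32% of the stretch of the path in which the bonds change, and O4-C8 is half changed at 71% of that stretch. The path runs in one stage.

The bonds to look at next are again C1-N5 and O4-C8. 50% into the stretch of the path in which the bonds change, the electronic energy at B3LYP-D3(BJ)/def2-SVP in the gas phase stands at 4.0 kcal/mol below the complex of the two partners; C1-N5 is 1.45 Å long (bond order 1.00), O4-C8 is 2.37 Å long (0.33). At 50% of that stretch the path is not yet at its end: the energy there lies 56.9 kcal/mol above the minimum at the product end of the path. The calculation gives a -60.9 kcal/mol reaction energy in electronic energy between the minima at the two ends of the path at B3LYP-D3(BJ)/def2-SVP in the gas phase.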